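`Clc1ccccc1[C:5]([CH:8]=[C:6]=[O:7])=[O:9].C[C:4](C(F)(F)F)=[O:2]`

Notes to self on the ketene and the fluorinated ketone. In the first partner C5 carries a phenyl ring with chlorine on the ring carbon next to the point of attachment, and the carbonyl oxygen O9. Next to C5 stands C8, a carbon with one hydrogen, and beyond it lies the ketene carbon C6 with its oxygen O7. In the second partner C4 carries a methyl group, a trifluoromethyl group and the carbonyl oxygen O2.

As drawn: `Clc1ccccc1[C:5]([CH:8]=[C:6]=[O:7])=[O:9].C[C:4](C(F)(F)F)=[O:2]>>C[C@@:4]1(C(F)(F)F)[O:9][C:5](c2ccccc2Cl)=[CH:8][C:6](=[O:7])[O:2]1`.

The step drawn here, read from left to right, is a [4+2] cycloaddition of an alpha-oxoketene with a carbonyl compound to a 1,3-dioxin-4-one.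

Two bonds form, O9-C4 and C6-O2. C5-C8 rises to a double bond, while O9-C5, C8-C6 and C4-O2 each drop to a single bond. The product is drawn with a six-membered ring.

From the structures one would expect the central ketene carbon C6 to be strongly electron-poor. One would also expect the trifluoromethyl group to pull density from C4 and make it willing to accept O9. The forecaster reasoned that this ketene would take up the ketone readily and need no catalyst. The forecaster argued that two new single bonds to oxygen would replace the ketene pi bond and the ketone pi bond. It thought the ketene would start high in energy and the conjugated ring would end up stable. It reasoned that the weak carbonyl pi bond of the ketone would add to the energy released. It expected the step to run downhill.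

Now the numbers, convention first: unless something else is named, an energy here is an electronic energy at ωB97M-V/def2-TZVP on geometries from B3LYP-D3(BJ)/def2-SVP in the gas phase, and a barrier is counted from the separated molecules. The saddle point comes with a barrier of 2.1 kcal/mol in electronic energy above the separated molecules at ωB97M-V/def2-TZVP//B3LYP-D3(BJ)/def2-SVP in the gas phase. On the height of that saddle point, the blind forecast of 17.0 kcal/mol for the barrier in electronic energy above the separated molecules at ωB97M-V/def2-TZVP//B3LYP-D3(BJ)/def2-SVP in the gas phase came out 14.9 kcal/mol too high.

Next, the kinds of energy, one at a time. Zero-point energy brings a barrier of 3.6 kcal/mol in electronic energy with zero-point energy above the separated molecules at ωB97M-V/def2-TZVP//B3LYP-D3(BJ)/def2-SVP in the gas phase. Enthalpy gives a barrier of 2.9 kcal/mol in enthalpy above the separated molecules at ωB97M-V/def2-TZVP//B3LYP-D3(BJ)/def2-SVP in the gas phase. Free energy with the harmonic treatment gives a barrier of 17.9 kcal/mol in free energy (harmonic, 1 atm) above the separated molecules at ωB97M-V/def2-TZVP//B3LYP-D3(BJ)/def2-SVP in the gas phase. With the Grimme treatment of the low modes the entry reads as a barrier of 18.5 kcal/mol in free energy (low modes after Grimme, 1 atm) above the separated molecules at ωB97M-V/def2-TZVP//B3LYP-D3(BJ)/def2-SVP in the gas phase.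

For a dissolved species the standard state is the reference concentration, a fixed number of moles per litre, to which its free energy is referred. On that footing the harmonic treatment gives a barrier of 16.0 kcal/mol in free energy (harmonic, 1 M) above the separated molecules at ωB97M-V/def2-TZVP//B3LYP-D3(BJ)/def2-SVP in the gas phase, and the Grimme treatment gives a barrier of 16.6 kcal/mol in free energy (low modes after Grimme, 1 M) above the separated molecules at ωB97M-V/def2-TZVP//B3LYP-D3(BJ)/def2-SVP in the gas phase.

Where does the count start? Counted from the complex of the two partners the barrier in electronic energy at B3LYP-D3(BJ)/def2-SVP in the gas phase is 9.7 kcal/mol higher than counted from the separated molecules. The depth of the complex is no sharp number here: in a double-zeta basis close partners borrow each other's basis functions, and that lowers both the complex and the transition state by a few kcal/mol against the separated molecules. Now the same saddle point again, kind by kind.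

The climb is a barrier of 8.9 kcal/mol in electronic energy above the complex of the two partners at ωB97M-V/def2-TZVP//B3LYP-D3(BJ)/def2-SVP in the gas phase. With zero-point energy the entry is a barrier of 9.6 kcal/mol in electronic energy with zero-point energy above the complex of the two partners at ωB97M-V/def2-TZVP//B3LYP-D3(BJ)/def2-SVP in the gas phase. Enthalpy gives a barrier of 8.5 kcal/mol in enthalpy above the complex of the two partners at ωB97M-V/def2-TZVP//B3LYP-D3(BJ)/def2-SVP in the gas phase. The two free-energy entries to keep are a barrier of 12.6 kcal/mol in free energy (harmonic, 1 atm) above the complex of the two partners at ωB97M-V/def2-TZVP//B3LYP-D3(BJ)/def2-SVP in the gas phase and a barrier of 11.4 kcal/mol in free energy (low modes after Grimme, 1 M) above the complex of the two partners at ωB97M-V/def2-TZVP//B3LYP-D3(BJ)/def2-SVP in the gas phase.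

Last question: where does the step lead?

The path has a reaction energy in electronic energy between the minima at the two ends of the path at ωB97M-V/def2-TZVP//B3LYP-D3(BJ)/def2-SVP in the gas phase that comes to -23.8 kcal/mol.

The same path has a reaction energy in electronic energy between the minima at the two ends of the path at B3LYP-D3(BJ)/def2-SVP in the gas phase that comes to -23.9 kcal/mol.

The two sides have a reaction energy in electronic energy between the separate, relaxed molecules of the two sides at ωB97M-V/def2-TZVP//B3LYP-D3(BJ)/def2-SVP in the gas phase that comes to -30.6 kcal/mol.

The blind forecast of -22.0 kcal/mol for the reaction energy in electronic energy between the separate, relaxed molecules of the two sides at ωB97M-V/def2-TZVP//B3LYP-D3(BJ)/def2-SVP in the gas phase came out 8.6 kcal/mol too high.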